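`Clc1ccc([C:9]#[N+:7][S-:5])cc1.CC(=O)O[CH:2]=[CH2:8]`

Start with the sulfur partner. C9 carries the chlorinated benzene ring and is joined through N7 to S5, with the formal positive charge on N7 and the formal negative charge on S5. In the alkene, C2 carries the acetoxy group through its oxygen, and C8 is a bare methylene end. The reaction as drawn is `Clc1ccc([C:9]#[N+:7][S-:5])cc1.CC(=O)O[CH:2]=[CH2:8]>>CC(=O)O[C@@H:2]1[C:9](c2ccc(Cl)cc2)=[N:7][S:5][CH2:8]1`. As drawn, from left to right, this step is a 1,3-dipolar cycloaddition of a nitrile sulfide to an alkene. C9-C2 and S5-C8 are the two new bonds, C9-N7 drops from a triple to a double bond, and C2-C8 drops to a single bond. The product carries a five-membered ring with sulfur and nitrogen side by side.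

What should the climb to the saddle point cost? The forecaster reasoned that this dipole is a high-energy one with a weak sulfur-nitrogen bond. It reasoned that such a dipole has a small frontier-orbital gap and adds readily. The forecaster expected the acetoxy group on C2 to raise the barrier a little. For the overall change, the forecaster reasoned that two pi bonds are traded for two new single bonds and that the charges of the dipole are neutralized. It thought the weak carbon-sulfur bond would hold the gain back somewhat.

Now for real figures: the level is ωB97M-V/def2-TZVP//B3LYP-D3(BJ)/def2-SVP in the gas phase and the energies are given in electronic energy, unless something else is named; a barrier is counted from the separated molecules. The calculation arrives at a barrier in electronic energy above the separated molecules at ωB97M-V/def2-TZVP//B3LYP-D3(BJ)/def2-SVP in the gas phase that comes to 10.1 kcal/mol. The blind forecast of 12.0 kcal/mol for the barrier in electronic energy above the separated molecules at ωB97M-V/def2-TZVP//B3LYP-D3(BJ)/def2-SVP in the gas phase lies 1.9 kcal/mol over the calculated value and counts as a hit.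

A barrier depends on where the count begins. The other starting point is the complex of the two molecules. From there the calculation shows a barrier in electronic energy above the complex of the two partners at ωB97M-V/def2-TZVP//B3LYP-D3(BJ)/def2-SVP in the gas phase that comes to 17.2 kcal/mol. Counted from the complex of the two partners the barrier in electronic energy at B3LYP-D3(BJ)/def2-SVP in the gas phase is 9.4 kcal/mol higher than counted from the separated molecules. One caution: in a basis of this size each partner borrows the other's basis functions once the two are close, which lowers the complex and the transition state by a few kcal/mol against the separated molecules (basis-set superposition).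

Next, keep the geometries and change the method. With the saddle point and the minima on both sides kept as optimised at B3LYP-D3(BJ)/def2-SVP, the barrier in electronic energy above the separated molecules in the gas phase comes to 5.7 kcal/mol at B3LYP-D3(BJ)/def2-SVP, 5.5 kcal/mol at B3LYP-D3(BJ)/6-31G(d), 12.2 kcal/mol at M06-2X/def2-TZVP, 5.2 kcal/mol at PBE0-D3(BJ)/def2-SVP and 10.1 kcal/mol at ωB97M-V/def2-TZVP. Set against the geometry's own level, going from B3LYP-D3(BJ)/def2-SVP to M06-2X/def2-TZVP//B3LYP-D3(BJ)/def2-SVP, in electronic energy in the gas phase, raises the barrier, counted from the separated molecules, by 6.5 kcal/mol. Then going from B3LYP-D3(BJ)/def2-SVP to B3LYP-D3(BJ)/6-31G(d)//B3LYP-D3(BJ)/def2-SVP, in electronic energy in the gas phase, moves the barrier, counted from the separated molecules, by 0.2 kcal/mol, which counts as about the same. The remaining comparison is this: going from B3LYP-D3(BJ)/def2-SVP to PBE0-D3(BJ)/def2-SVP//B3LYP-D3(BJ)/def2-SVP, in electronic energy in the gas phase, moves the barrier, counted from the separated molecules, by 0.6 kcal/mol, which counts as about the same.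

Last on the barrier, going from the gas phase to a conductor-like polarizable continuum model of acetonitrile at B3LYP-D3(BJ)/def2-SVP, in electronic energy, raises the barrier, counted from the separated molecules, by 3.4 kcal/mol, and going from the gas phase to the SMD (solvation model based on density) continuum model of acetonitrile at B3LYP-D3(BJ)/def2-SVP, in electronic energy, raises the barrier, counted from the separated molecules, by 3.3 kcal/mol. In turn, going from the gas phase to a conductor-like polarizable continuum model of toluene at B3LYP-D3(BJ)/def2-SVP, in electronic energy, raises the barrier, counted from the separated molecules, by 1.8 kcal/mol, and going from the gas phase to the SMD (solvation model based on density) continuum model of toluene at B3LYP-D3(BJ)/def2-SVP, in electronic energy, raises the barrier, counted from the separated molecules, by 2.3 kcal/mol.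

That leaves where the step leads, once the ring has closed. The step ends with a reaction energy in electronic energy between the minima at the two ends of the path at ωB97M-V/def2-TZVP//B3LYP-D3(BJ)/def2-SVP in the gas phase that comes to -45.0 kcal/mol. Beside it stands a reaction energy in electronic energy between the minima at the two ends of the path at B3LYP-D3(BJ)/def2-SVP in the gas phase that comes to -34.8 kcal/mol. The two sides show a reaction energy in electronic energy between the separate, relaxed molecules of the two sides at ωB97M-V/def2-TZVP//B3LYP-D3(BJ)/def2-SVP in the gas phase that comes to -52.1 kcal/mol. The blind forecast of -42.0 kcal/mol for the reaction energy in electronic energy between the separate, relaxed molecules of the two sides at ωB97M-V/def2-TZVP//B3LYP-D3(BJ)/def2-SVP in the gas phase lies 10.1 kcal/mol over the calculated value.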